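`[CH2:8]=[S+:9][O-:4].FC(F)(F)c1ccc([C:7]#[CH:5])cc1`

Notes to self, on what the barrier of this step means.

Start with what sits where. The alkyne carbon C7 carries a benzene ring with a trifluoromethyl group para to the alkyne, and C5, the other alkyne carbon, carries its hydrogen and nothing else. In the other partner, C8 is a methylene end, doubly bonded to S9, and S9 carries O4, with the plus charge on S9 and the minus charge on O4. The reaction as drawn: `[CH2:8]=[S+:9][O-:4].FC(F)(F)c1ccc([C:7]#[CH:5])cc1>>FC(F)(F)c1ccc([C:7]2=[CH:5][CH2:8][S:9][O:4]2)cc1`.

The step drawn here, read from left to right, is a 1,3-dipolar cycloaddition of a sulfine (a thiocarbonyl oxide) to an alkyne.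

Reading the drawing: C8-C5 forms and O4-C7 forms, so two new bonds join the partners. C8-S9 drops to a single bond, and C5-C7 drops to a double bond. The product has a five-membered ring of C7, C5, C8, S9 and O4, with the aryl group still on C7 and no formal charges left.

The forecaster reasoned that a sulfine was not a strongly stabilized dipole, so the barrier should not be high. It thought the hydrogen on C5 would keep the cost of approach low. The forecaster expected the para trifluoromethyl group to speed the step a little. For the reaction energy, the forecaster reasoned that two sigma bonds would replace the alkyne pi bond and the weak carbon-sulfur pi interaction. It expected the dipolar charge separation to vanish and the new ring double bond to be conjugated with the aryl ring. The forecaster concluded that the reaction energy should be strongly negative.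

How high is the climb to the saddle point? Energies are given in electronic energy at ωB97M-V/def2-TZVP//B3LYP-D3(BJ)/def2-SVP in the gas phase, unless something else is named, and a barrier is counted from the separated molecules. The calculation finds a barrier of 20.5 kcal/mol in electronic energy above the separated molecules at ωB97M-V/def2-TZVP//B3LYP-D3(BJ)/def2-SVP in the gas phase. The blind forecast of 15.0 kcal/mol for the barrier in electronic energy above the separated molecules at ωB97M-V/def2-TZVP//B3LYP-D3(BJ)/def2-SVP in the gas phase came out 5.5 kcal/mol too low.

That is one number for one saddle point, and the same structures can carry others. Keep the geometries fixed and change the level. The barrier in electronic energy above the separated molecules in the gas phase, always with the saddle point and the minima on both sides as optimised at B3LYP-D3(BJ)/def2-SVP, comes to 9.7 kcal/mol at B3LYP-D3(BJ)/def2-SVP, 9.0 kcal/mol at B3LYP-D3(BJ)/6-31G(d), 15.4 kcal/mol at M06-2X/6-311+G(d,p), 15.7 kcal/mol at ωB97X-D/def2-SVP and 20.5 kcal/mol at ωB97M-V/def2-TZVP.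

A second way to read those numbers is against the level of the geometry itself. Held that way, going from B3LYP-D3(BJ)/def2-SVP to B3LYP-D3(BJ)/6-31G(d)//B3LYP-D3(BJ)/def2-SVP, in electronic energy in the gas phase, moves the barrier, counted from the separated molecules, by 0.7 kcal/mol, which counts as about the same. Next, going from B3LYP-D3(BJ)/def2-SVP to M06-2X/6-311+G(d,p)//B3LYP-D3(BJ)/def2-SVP, in electronic energy in the gas phase, raises the barrier, counted from the separated molecules, by 5.7 kcal/mol. In the same comparison, going from B3LYP-D3(BJ)/def2-SVP to ωB97X-D/def2-SVP//B3LYP-D3(BJ)/def2-SVP, in electronic energy in the gas phase, raises the barrier, counted from the separated molecules, by 6.0 kcal/mol.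

Solvent comes last, with two continuum models for each of two solvents. For the first solvent, going from the gas phase to a conductor-like polarizable continuum model of acetonitrile at B3LYP-D3(BJ)/def2-SVP, in electronic energy, moves the barrier, counted from the separated molecules, by 1.0 kcal/mol, which counts as about the same, while going from the gas phase to the SMD (solvation model based on density) continuum model of acetonitrile at B3LYP-D3(BJ)/def2-SVP, in electronic energy, moves the barrier, counted from the separated molecules, by 0.2 kcal/mol, which counts as about the same. For the second solvent, going from the gas phase to a conductor-like polarizable continuum model of toluene at B3LYP-D3(BJ)/def2-SVP, in electronic energy, moves the barrier, counted from the separated molecules, by 0.6 kcal/mol, which counts as about the same, while going from the gas phase to the SMD (solvation model based on density) continuum model of toluene at B3LYP-D3(BJ)/def2-SVP, in electronic energy, moves the barrier, counted from the separated molecules, by 0.2 kcal/mol, which counts as about the same.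

Now where the step leads. The step shows a reaction energy of -49.7 kcal/mol in electronic energy between the minima at the two ends of the path at ωB97M-V/def2-TZVP//B3LYP-D3(BJ)/def2-SVP in the gas phase. It also shows a reaction energy of -59.9 kcal/mol in electronic energy between the minima at the two ends of the path at B3LYP-D3(BJ)/def2-SVP in the gas phase. The calculation adds a reaction energy of -53.2 kcal/mol in electronic energy between the separate, relaxed molecules of the two sides at ωB97M-V/def2-TZVP//B3LYP-D3(BJ)/def2-SVP in the gas phase. The blind forecast of -37.0 kcal/mol for the reaction energy in electronic energy between the separate, relaxed molecules of the two sides at ωB97M-V/def2-TZVP//B3LYP-D3(BJ)/def2-SVP in the gas phase came out 16.2 kcal/mol too high.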